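`CO[C:5]([CH:3]=[CH2:1])=[CH2:4].C1CC1[C:7](C1CC1)=[S:9]`

Two bonds have to be made, C1-C7 and C4-S9, in `CO[C:5]([CH:3]=[CH2:1])=[CH2:4].C1CC1[C:7](C1CC1)=[S:9]>>CO[C:5]1=[CH:3][CH2:1][C:7](C2CC2)(C2CC2)[S:9][CH2:4]1`. As drawn, from left to right, this step is a hetero-Diels-Alder reaction of a diene with a thiocarbonyl compound. The diene `CO[C:5]([CH:3]=[CH2:1])=[CH2:4]` is a chain of four carbons running C1, C3, C5, C4, with double bonds at C1-C3 and C5-C4. Its two ends, C1 and C4, are methylene carbons with two hydrogens each. C3 bears one hydrogen, and C5 bears a methoxy group through its oxygen. The partner `C1CC1[C:7](C1CC1)=[S:9]` is a thiocarbonyl compound with a double bond at C7-S9. C7 carries two cyclopropyl groups, and S9 bears nothing beyond C7. In the step, C1-C3, C5-C4 and C7-S9 each drop to a single bond, and C3-C5 rises to a double bond. The product `CO[C:5]1=[CH:3][CH2:1][C:7](C2CC2)(C2CC2)[S:9][CH2:4]1` has a new six-membered ring of five carbons and one sulfur. In that ring, C7 now bears S9, C1 and the two cyclopropyl groups, and S9 is a sulfide sulfur between C7 and C4. Barriers from the separated molecules, in electronic energy, in the gas phase, on geometries optimised at B3LYP-D3(BJ)/def2-SVP. +0.3 kcal/mol: by so much this step's barrier moves from M06-2X/def2-TZVP, 18.2 kcal/mol, to ωB97M-V/def2-TZVP, 18.5 kcal/mol. Computed alike, 148 steps of its class show a median move of +0.6 kcal/mol; eight of ten moves range from -0.5 kcal/mol to +1.2 kcal/mol: this step lies inside that span. The class's median move, +0.6 kcal/mol, is smaller than the allowance, so it is the allowance that counts; the ωB97M-V/def2-TZVP barrier of a next step computed alike is estimated from its M06-2X/def2-TZVP barrier by adding the class's median, and 1.1 kcal/mol is the allowance: in the class itself that held for eight of ten or more of the steps. With nothing added this step's barrier at M06-2X/def2-TZVP lies 0.3 kcal/mol from the one at ωB97M-V/def2-TZVP; the class's median brings it to 18.8 kcal/mol, which is 0.3 kcal/mol off: within the allowance. This step is itself among the 148 steps counted.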